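Bonds to make and break, named by label, from the reaction as drawn: `CS[C:3](=[S:7])[O:2][CH2:6][C@@H:9](C)C(C)C>>CS[C:3]([SH:7])=[O:2].CC(C)[C:9](C)=[CH2:6]`. As drawn, from left to right, this step is a Chugaev elimination.

H9-S7 forms. H9-C9 breaks and C6-O2 breaks. That makes one new bond and two lost ones, and three more bonds change order: C9-C6 rises to a double bond, O2-C3 rises to a double bond, and C3-S7 drops to a single bond.

Now the reactant, which is one molecule, a dithiocarbonate ester. Its central carbon, C3, has three neighbours: S7 by a double bond, O2 by a single bond, and the sulfur of a methylthio group by a single bond. S7 is terminal and bears nothing else. O2 links C3 to the methylene carbon C6, and C6 is joined to C9. C9 is a stereocentre as drawn, with four different substituents: C6, a methyl group, an isopropyl group and the hydrogen H9. H9 is the one hydrogen on C9.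

Read along the chain, the reacting atoms are S7, C3, O2, C6, C9 and H9. The new H9-S7 bond joins the two ends of that chain, and at the saddle point these reacting atoms form a ring of six. The methylthio group, the methyl group and the isopropyl group stand outside that set of atoms.

Two molecules result. One is a thiol-bearing carbonyl compound: C3 now has O2 as its carbonyl oxygen, S7 bears the former H9, and the methylthio group stays on C3. The other is an alkene with a methylene end at C6, and C9 bears the methyl and isopropyl groups at the other end of the new double bond.

In this class one molecule passes through the saddle point; level, geometries and harmonic frequencies: B3LYP-D3(BJ)/def2-SVP, gas phase; both barriers count from the reactant at its lowest located minimum. Vibrations keep half a quantum each even at absolute zero: the zero-point energy; its change on the way to the saddle point goes into the barrier. A correction of -4.6 kcal/mol leads from 37.8 kcal/mol in electronic energy to 33.2 kcal/mol with zero-point energy. Four in five of 109 counted reactions of the class show a correction from -5.2 kcal/mol to -3.6 kcal/mol, median -4.5 kcal/mol. Taking 4.5 kcal/mol off the electronic barrier of each of these reactions gave the one with zero-point energy to within 0.9 kcal/mol in at least four cases in five: the margin to keep. For this reaction the median correction gives 33.3 kcal/mol, the computed barrier 33.2 kcal/mol: a gap of 0.1 kcal/mol, inside the margin.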